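We start with two reactions on the board, side by side: the first reaction, `C[C:8](C)([NH2:3])[CH:1](N)[C:12]#N>>C[C:8](C)=[CH:1]N.N#[C:12][NH2:3]`, and the second reaction, `C[N:11](C(N)=O)[CH2:5][CH2:7]C>>[H]/[C-:5]=[N+:11](\C)C(N)=O.C[CH3:7]`. Both are worth reading slowly, atom by atom, and we take them in the order they stand.

Take the first reaction. What goes in is `C[C:8](C)([NH2:3])[CH:1](N)[C:12]#N`. Walking along the chain, we meet C8, which carries two methyl groups and the amino nitrogen N3. Next to it stands C1, which carries one hydrogen, a second amino group and the cyano group, whose carbon is C12. We have a short carbon chain, then, with an amino group on each of two neighbouring carbons and a cyano group at the end.

Now the bonds. N3 leaves C8, and C8-N3 breaks. C12 leaves C1, and C1-C12 breaks. N3 and C12 then meet, and N3-C12 forms. The cyano group thus changes its partner: it starts on carbon and ends on nitrogen. C8-C1, drawn single in the reactant, rises to a double bond. The drawing ends with `C[C:8](C)=[CH:1]N`, which has two methyl groups on C8, the remaining amino group on C1 and a double bond between these two carbons, and with `N#[C:12][NH2:3]`, where the cyano carbon C12 now holds N3 as its amino group. At the saddle point C8, C1, C12 and N3 form a ring of four atoms, and each of the four changing bonds is a side of it. The hydrogens on the methyl groups, on C1 and on both nitrogens stay where they are drawn.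

Each barrier is counted from the minimum at the reactant end of the path; all stand at ωB97M-V/def2-TZVP on geometries from B3LYP-D3(BJ)/def2-SVP in the gas phase. A frequency calculation at B3LYP-D3(BJ)/def2-SVP gives the zero-point and thermal terms; the temperature is 298.15 K. From electronic energy to free energy, the first reaction's barrier in kcal/mol reads 75.8 (electronic energy), 73.6 (zero-point energy added), 73.2 (enthalpy), 73.9 (free energy, harmonic, 1 atm), 73.9 (free energy, low modes after Grimme, 1 M).

Turn to the second reaction, where the starting material is `C[N:11](C(N)=O)[CH2:5][CH2:7]C`. It is a urea. One nitrogen on the carbonyl group is a plain amino group, and the other, N11, carries a methyl group and a propyl chain. The chain is attached through C5, a methylene carbon with two hydrogens, one of them named H5. C7 is the next methylene along, and a methyl group ends the chain.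

Three bonds around C5 are in play. C5-H5 breaks and C5-C7 breaks, and the hydrogen H5 lands on C7, where C7-H5 forms. C5-N11 rises to a double bond. The drawing ends with `[H]/[C-:5]=[N+:11](\C)C(N)=O`, in which C5 keeps one hydrogen and bears a formal negative charge, while N11 bears a formal positive charge and still holds its methyl group and the carbonyl carbon. Its partner is `C[CH3:7]`, made of C7 with the former H5 on it and the methyl group from the end of the chain. The far end of the propyl chain thus leaves as ethane and takes a hydrogen with it. At the saddle point three of the four named atoms form a ring, and a bond that changes lies outside it.

The second reaction's barrier in kcal/mol: electronic energy 79.2; with zero-point energy 74.2; enthalpy 74.5; free energy (harmonic, 1 atm) 74.1; free energy (low modes after Grimme, 1 M) 73.9. A move of the standard state from 1 atm to 1 M changes neither free-energy barrier: one species goes in and one saddle point comes out in each reaction. The low modes' treatment after Grimme moves the first reaction's barrier by 0.0 and the second's by -0.2 kcal/mol in the last step, apart from the standard state.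

Back to the drawings, with both reactions in view. The bookkeeping reads alike: in each reaction one bond forms, two bonds break and one further bond rises to a double bond. In each, a carbon-carbon bond is among those that break, and each drawing ends with a double bond that was single at the start.

The atoms that travel are another matter. The reaction with the cyano group moves a nitrogen: N3 goes from C8 to C12. In the second reaction the traveller is a hydrogen: H5 goes from C5 to C7. The substituents are different as well, with two amino groups and a cyano group on one board and a urea on the other. The formal charges are different too: the reaction with the cyano group shows none anywhere, and the second reaction ends with a formal plus and a formal minus on neighbouring atoms. The ring of four atoms belongs to the reaction with the cyano group, and the second reaction has a changing bond outside its ring. We keep all of these in view as we read the two drawings next to each other.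

Reading across the two drawings, one or more of the bonds that form or break in the second reaction end at a hydrogen atom, in the first reaction none does; both start from one molecule and end as more than one; the two are paired because their electronic barriers lie within 5.0 kcal/mol, their heavy atoms within three, they share no molecule and are not of one class. The second reaction's barrier is the higher by 3.4 kcal/mol in electronic energy; in free energy (low modes after Grimme, 1 M) no more than 1.0 kcal/mol lies between the two. Step by step, the first reaction's barrier less the second's changes by +2.8 with zero-point energy, by -0.7 on the way to enthalpy, by +1.1 on the way to free energy and by +0.2 kcal/mol in the last step: together +3.4 kcal/mol, from -3.4 kcal/mol in electronic energy to 0.0 kcal/mol in free energy (low modes after Grimme, 1 M); a plus raises the first reaction's barrier against the second's. Of the four steps zero-point energy moves the gap most; that step leads in 81 of every 100 pairs of this kind (a hydrogen at the changing bonds in one reaction alone; both from one molecule to more than one) chosen as this one is, computed alike, in which one step leads at all; zero-point energy and the step to enthalpy pull against each other. With zero-point energy the second reaction's barrier changes by -5.0 and the first reaction's by -2.2 kcal/mol: the lower step is the second reaction's.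

In the second reaction as drawn, the bond C5-H5 sits on the carbon of the propyl chain that is joined to N11. The drawings show eleven bonds to hydrogen at the start of the first reaction and twelve at the start of the second. The first reaction has eleven modes above 2,500 cm-1 in the reactant and eleven at the saddle point; the second has twelve and eleven; in both the first count equals the number of bonds to hydrogen atoms; the second reaction has one such mode fewer at its saddle point and one bond to hydrogen that breaks, C5-H5; the first reaction has none fewer and none that breaks. Of the two zero-point steps the modes above 2,500 cm-1 give -0.6 in the first reaction and -4.1 kcal/mol in the second, the lower in the second reaction; all other modes together give -1.6 in the first and -0.9 kcal/mol in the second. In this pair, as in 82 of 100 of its kind, the lower zero-point step is that of the reaction with a hydrogen among the atoms whose bonds form or break; here every pair of the kind is counted, whichever step leads, and only the two zero-point steps are compared. In the second reaction one stretch of a bond to hydrogen, a mode above 2,500 cm-1, is there in the reactant and not at the saddle point: that of the bond that breaks; its zero-point energy comes off the barrier; all other modes together close again 0.7 kcal/mol of the gap of 3.5 kcal/mol that the modes above 2,500 cm-1 put between the two zero-point steps.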